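What could the forecaster see, and what not? It had the two drawn structures, the list of bonds that change, and the questions to be answered. It had no energy, no length and no bond order from any calculation.

What do the structures say? The reactant is `[CH3:4][n:8]1[cH:6][cH:1][n:5][cH:7]1`, a five-membered ring of three carbons and two nitrogens, with a methyl group on N8. The product is `[CH3:4][C@H:6]1[CH:1]=[N:5][CH:7]=[N:8]1`, the same ring atoms, with the methyl group on C6. With labels the step reads `[n:5]1[cH:1][cH:6][n:8]([CH3:4])[cH:7]1>>[N:5]1=[CH:1][C@H:6]([CH3:4])[N:8]=[CH:7]1`. Between the two drawings C4-N8 breaks and C4-C6 forms. N8 and C6 are neighbours in the ring, so the methyl carbon and these two atoms make a ring of three atoms at the transition state. In the product C6 carries four single bonds, and the two double bonds of the ring are drawn from carbon to nitrogen.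

How did the forecaster picture the transition state? It pictured the methyl carbon bridging N8 and C6 at once. It reasoned that a carbon shared between two partners could form only weak partial bonds to each. Both distances should therefore be stretched beyond ordinary single bonds, the forecaster argued. The new contact to C6 was expected to be the longer of the two.

How did it arrive at a barrier? The forecaster thought the ring could offer the migrating group little help, since it judged the lone pair on N8 to be tied up in the ring's own bonding. It also judged that C6 would be a poor receiver for the methyl carbon. A very costly step was what it expected.

Where did it place the saddle point? The forecaster reasoned that the product should be the less stable side. It concluded that the transition state should be late.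

Whose numbers come next, and of what kind are they?

The energies at B97-D3/def2-mSVP are electronic energies in the gas phase, each side as the set optimised it: the energies and the saddle point come from the data set of Grambow, Pattanaik and Green, which checked that the motion of the imaginary mode fits the bonds that change and reports no path followed down from the saddle point. Ours, at B3LYP-D3(BJ)/def2-SVP on the set's geometries, are the bond orders (Wiberg, IAO basis), the IAO charges and any energy named at that level.

What does the three-membered arrangement look like? The saddle point shows C4-C6 at 2.01 Å and C4-N8 at 1.95 Å at the transition state. For comparison, the calculation gives C4-N8 measuring 1.46 Å in the reactant, and C4-C6 measuring 1.54 Å in the product.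

How much bonding does the methyl carbon have to each partner? The calculation gives C4-C6 with a bond order of 0.42 at the transition state and C4-N8 with a bond order of 0.46. As shares of the whole change: C4-C6 has made 43% of its change in bond order, and C4-N8 has made 54% of its change in bond order. On the pair as a whole: the two forming and breaking bonds have made 48% of their change in bond order on average.

What of the rest of the ring? Around the ring the calculation gives N8-C7 with a bond order of 1.39, C6-C1 with a bond order of 1.40 and C1-N5 with a bond order of 1.42. The fourth ring bond on the list is N5-C7 with a bond order of 1.44. The calculation also gives a synchronicity of 0.88 at the transition state.

Where does the charge sit? The calculation puts N8 with a charge of -0.08 e in the reactant and N8 with a charge of -0.26 e at the transition state. The methyl carbon appears as C4 with a charge of -0.28 e in the reactant and as C4 with a charge of -0.25 e at the transition state.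

How high is the saddle point? The calculation gives a barrier above the reactant that comes to 62.3 kcal/mol. For the two sides it gives a reaction energy of 13.0 kcal/mol. The way back has a 49.3 kcal/mol reverse barrier above the product.

What became of each item of the forecast? On the forming bond: the blind forecast of 2.05 Å for C4-C6 at the transition state came out 0.04 Å too long, which counts as a hit. On the breaking bond: the forecast of 1.92 Å for C4-N8 came out 0.03 Å too short, which counts as a hit. On the position of the saddle point: the blind forecast that the transition state would be late does not hold: the saddle point is central. On the height: the blind forecast of 70.0 kcal/mol for the barrier came out 7.7 kcal/mol too high.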